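The forecaster saw two drawn structures and the list of bonds that change. It saw no energy, no length and no bond order.

What do the structures say? The reactant `O=C[C:7]#[C:3][CH2:1][OH:2]` carries a hydroxymethyl group on one end of a triple bond and a formyl group on the other end. In the product `O=C[C:7](=[C:3]=[CH2:1])[OH:2]` the hydroxyl group stands on the carbon that bears the formyl group, and the carbon chain has become an allene with a methylene end. O2-C7 forms and O2-C1 breaks. C3-C7 drops to a double bond, and C1-C3 rises to a double bond. The reacting atoms O2, C1, C3 and C7 close a ring of four atoms at the saddle point.

How high would the barrier be? The forecaster reasoned that the oxygen has to bridge two carbons which are kept apart by a third carbon of a linear chain. It expected poor overlap for both partial carbon-oxygen bonds, and it expected a costly four-centre shift on that ground. The forecaster thought that the formyl group would help by taking up electron density, but it expected this help to change the cost only slightly.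

Where would the saddle point lie? The forecaster judged that the two ends should be close in energy, so it expected a central transition state with the oxygen placed almost evenly between the two carbons. It expected both partial bonds to be stretched, and it guessed that the forming bond would be the slightly longer of the two.

Now the geometry. At the ends of the path the optimised structures have O2-C1 measuring 1.41 Å at the reactant end of the path and O2-C7 measuring 1.37 Å at the product end of the path. At the saddle point the new bond appears as O2-C7 measuring 1.68 Å at the transition state. The forecast of 2.00 Å for O2-C7 is 0.32 Å longer than the calculated value. The bond that is given up appears as O2-C1 measuring 1.74 Å. On this second distance, the forecast of 1.95 Å for O2-C1 is 0.21 Å longer than the calculated value. The guess that the forming bond would be the slightly longer of the two does not hold.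

How does the oxygen move at that point? The saddle point has a single imaginary frequency of 495i cm-1. Within that mode, O2-C7 makes up 40% of the stretching of the two forming and breaking bonds in the imaginary mode, and O2-C1 makes up 60% of the stretching of the two forming and breaking bonds in the imaginary mode.

How far has the bonding changed? A word on definitions: charges are IAO charges and bond orders are Wiberg bond orders in the IAO basis. The analysis assigns a bond order of 0.62 for O2-C7 at the transition state and a bond order of 0.60 for O2-C1. For the carbon chain it assigns a bond order of 1.86 for C3-C7 and a bond order of 1.24 for C1-C3. As shares of the whole change, O2-C7 has covered 59% of the way to its product bond order, and O2-C1 has covered 40% of the way to its product bond order. In the calculation the two forming and breaking bonds have made 49% of their change in bond order on average. As for the course of the path, along the path the bonds change in one stage. The blind forecast that the transition state would be central holds: the saddle point is central.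

What remains is the energy. By convention, energies are given in electronic energy at B3LYP-D3(BJ)/def2-SVP in the gas phase, unless something else is named, and a barrier is counted from the minimum at the reactant end of the path. Between the two ends the calculation finds a reaction energy in electronic energy between the minima at the two ends of the path at B3LYP-D3(BJ)/def2-SVP in the gas phase that comes to -7.4 kcal/mol. At this level the step is more downhill than the forecaster's guess of two ends close in energy. The climb to the four-membered saddle point is a barrier in electronic energy above the minimum at the reactant end of the path at B3LYP-D3(BJ)/def2-SVP in the gas phase that comes to 65.5 kcal/mol. Against that number, the blind forecast of 58.0 kcal/mol for the barrier in electronic energy above the minimum at the reactant end of the path at B3LYP-D3(BJ)/def2-SVP in the gas phase lies 7.5 kcal/mol under the calculated value.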